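A: Here is the step as drawn: `C[C@@H]1C[C@H]2C(=O)C(C)(C)[C@@H]([OH:7])CC[C@]2(O)[C@]1(C)CCC1=CC(=O)OC1.Cn1cc[n+:6]([C:4](C)=O)c1.CC(=O)[O-:8]>>C[C@@H]1C[C@H]2C(=O)C(C)(C)[C@@H]([O:7][C:4](C)=O)CC[C@]2(O)[C@]1(C)CCC1=CC(=O)OC1.CC(=O)[OH:8].Cn1cc[n:6]c1`. The forecaster reasoned that the acetate should be a strong base in the gas phase and that the acetyl methylimidazolium should be a very good electrophile with an excellent neutral leaving group.

B: What kind of step is this?

A: As drawn, the step is an acyl transfer from an acyl imidazolium ion to an alcohol, with a carboxylate taking the proton. In the reactants C4 is bonded to N6 and H7 is bonded to O7. Between the two sides O7-C4 and H7-O8 form; C4-N6 and O7-H7 break. The forecaster had the structures, the changing bonds, the method and what was asked, and no number.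

B: What did it picture for the proton?

A: It reasoned that an alcohol oxygen should become a capable nucleophile only with significant alkoxide character. The proton should therefore be largely transferred to O8 at the saddle. H7 should lie somewhat closer to O8 than to O7. H7-O8 should be a little longer than a normal hydroxyl bond.

B: And the new bond to carbon?

A: The forecaster expected O7-C4 to be well formed but stretched. It argued that attack on so activated a carbonyl group should be early to intermediate and that the developing alkoxide should help.

B: How did it approach the barrier?

A: The forecaster thought that the two methyl groups on the quaternary carbon beside the carbinol carbon should hinder the approach of the acetyl group. It expected that to raise the barrier above that of a simple secondary alcohol. Breaking up the tight ion pair should also cost some energy. The forecaster judged that these penalties should be balanced against the strong electrophile and the strong base.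

B: Now the calculation. What stands behind its numbers?

A: The source of geometries and energies is the neural network potential OrbMol v2. The potential approximates ωB97M-V with def2-TZVPD. A small network taught on similar steps at the potential's target DFT level corrected each electronic energy. Numbers mean gas-phase electronic energy, counted from the starting minimum; at the start of the path the molecules lie together as one complex.

B: Take the proton. Where is H7 in the transition structure?

A: For reference, the calculation shows O7-H7 of length 1.01 Å at the reactant end of the path and H7-O8 measuring 1.00 Å at the product end. The saddle point shows O7-H7 of length 1.18 Å at the saddle point beside H7-O8 of length 1.24 Å at the transition state. The forecast that H7 would lie closer to O8 than to O7 does not hold. The guess of 1.13 Å for H7-O8 is 0.11 Å shorter than the calculated value.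

B: And O7-C4?

A: In the calculation the two sides differ here, with O7-C4 at 1.35 Å in the path's last minimum. The computed saddle point shows an O7-C4 distance of 1.95 Å at the transition state; the guess of 1.70 Å for O7-C4 is 0.25 Å shorter than the calculated value.

B: What about C4-N6?

A: Here one finds a C4-N6 length of 1.47 Å in the path's first minimum and C4-N6 measuring 1.51 Å in the transition structure.

B: How far have the bonds come?

A: The bond orders are Wiberg's, from GFN2-xTB. The forming bonds show an O7-C4 bond order of 0.32 at the transition state and an H7-O8 bond order of 0.39. Beside these stand a C4-N6 bond order of 0.83 and an O7-H7 bond order of 0.43.

B: And the energy?

A: For the whole step the computation yields an energy of reaction of -29.7 kcal/mol between the path's two minima, the products lying together as one complex. The saddle point comes with a barrier of 4.0 kcal/mol; the blind forecast of 13.0 kcal/mol for the barrier lies 9.0 kcal/mol over the calculated value. The barrier is counted from a single arrangement and conformer of the partners, and a lower one is not ruled out. Zero-point energy is left out of the electronic energies, while a hydrogen moves in this step. A hydrogen bond that is not drawn joins the former H7 to N6 at the end. The path ends with the imidazole off the carbon, and a shallow adduct in between cannot be ruled out at the reference level.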